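In the azimine `C/[N:3]=[N+:9](\C)[N-:8]C(=O)C(F)(F)F`, a methyl group sits on N3, a further methyl group on N9, the middle atom of the dipole, and a trifluoroacetyl group on N8; in the alkene `C[CH:2]=[CH2:5]`, which is propene, a methyl group sits on C2 and two hydrogens on C5. The step as drawn is `C/[N:3]=[N+:9](\C)[N-:8]C(=O)C(F)(F)F.C[CH:2]=[CH2:5]>>C[N:3]1[N:9](C)[N:8](C(=O)C(F)(F)F)[CH2:5][C@@H:2]1C`. The step drawn here, read from left to right, is a 1,3-dipolar cycloaddition of an azimine to an alkene. The azimine holds an open chain of three nitrogen atoms, with a double bond between N3 and N9 and a single bond between N9 and N8. N9 bears a formal positive charge and N8 a formal negative charge. The trifluoroacetyl group is bound to N8 through its carbonyl carbon. The double bond of the alkene joins C2 and C5. Two bonds form: N3-C2 links the methylated end of the nitrogen chain to the methylated alkene carbon, and N8-C5 links the acylated end of the chain to the methylene end of the alkene. N3-N9 drops to a single bond, and C2-C5 drops to a single bond. The product `C[N:3]1[N:9](C)[N:8](C(=O)C(F)(F)F)[CH2:5][C@@H:2]1C` is a saturated five-membered ring of N3, N9, N8, C5 and C2, with all three nitrogen atoms formally neutral. C2 is a stereocentre in the product, drawn with one configuration. A reaction energy is the difference between the separate, relaxed molecules of the two sides; the geometries come from B3LYP-D3(BJ)/def2-SVP and stay the same at both levels; the energies are electronic, in the gas phase. For this step the calculation gives a reaction energy of -44.3 kcal/mol at M06-2X/def2-TZVP and of -45.6 kcal/mol at ωB97M-V/def2-TZVP, a shift of -1.3 kcal/mol. For this class (232 counted steps), the shift has its median at -2.1 kcal/mol; -2.6 kcal/mol to -1.2 kcal/mol holds eight of ten; this step, one of those counted, lies inside that span. With a further step of this class in hand, take 2.1 kcal/mol off the value at M06-2X/def2-TZVP, and the result estimates its reaction energy at ωB97M-V/def2-TZVP, usually to within 0.9 kcal/mol, that span's farthest reach from its median; the margin tells how well the one level can stand in for the other in this class, not how accurate either is. Applied to this step, the rule turns -44.3 kcal/mol into -46.4 kcal/mol (less 2.1 kcal/mol); the calculation at ωB97M-V/def2-TZVP has -45.6 kcal/mol, a gap of 0.8 kcal/mol, inside the margin.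

How often such an estimate holds was counted on some computed cases of the class; for further cases it may hold less often.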